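In `CC1(C)C[C@H:1]2[N:2]=[N:9][C@@H:6]1[CH:7]=[N:3]2>>CC1(C)C[CH:1]=[N:3][CH:7]=[CH:6]1.[N:9]#[N:2]` the bonds that have to break are C6-N9 and N2-C1, and no bond forms between atoms that start unbonded. The step drawn here, read from left to right, is a retro-Diels-Alder loss of dinitrogen from the bicyclic adduct of an azine and an alkene. The reactant `CC1(C)C[C@@H:1]2[N:3]=[CH:7][C@H:6]1[N:9]=[N:2]2` is a bicycle with two bridgehead carbons, C1 and C6, each bearing one hydrogen. Three two-atom bridges link them. The first is the nitrogen-nitrogen double bond N9-N2, with N2 on C1 and N9 on C6. The second runs from C6 to C7, which bears one hydrogen, and on to N3, which is joined to C1; C7 and N3 share a double bond. The third is a methylene group on C1 bonded to a carbon on C6 that carries two methyl groups. As C6-N9 and N2-C1 break, N9-N2 rises to a triple bond and the bridge leaves as dinitrogen, `N#N`. The other product, `CC1(C)[CH:6]=[CH:7][N:3]=[CH:1]C1`, is a single six-membered ring: C1-N3 rises to a double bond, C6-C7 rises to a double bond, and N3-C7 drops to a single bond. Both barriers are electronic energies in the gas phase, counted from the reactant at its lowest located minimum, on geometries from B3LYP-D3(BJ)/def2-SVP. Between B3LYP-D3(BJ)/def2-SVP and B3LYP-D3(BJ)/def2-TZVP this step's barrier moves by -1.4 kcal/mol: from 8.2 kcal/mol to 6.8 kcal/mol. In its class, 376 steps computed alike, the same change comes to -1.3 kcal/mol in the median and to between -1.5 kcal/mol and -1.1 kcal/mol in eight of ten: this step lies inside that span. In eight of ten or more of these steps the class's median, added to the barrier at B3LYP-D3(BJ)/def2-SVP, gave the barrier at B3LYP-D3(BJ)/def2-TZVP to within 0.2 kcal/mol: on a next step of the class computed alike allow for that much. Left as it stands, this step's 8.2 kcal/mol at B3LYP-D3(BJ)/def2-SVP lies 1.4 kcal/mol from its barrier at B3LYP-D3(BJ)/def2-TZVP; the class's median added gives a sum of 6.9 kcal/mol, 0.1 kcal/mol away: within the allowance. This step is itself among the 376 steps counted.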